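The groups on the reacting atoms can be read from the reaction as drawn, `[CH2:5]=[S+:3][O-:1].N#C[C:8]#[C:7]C#N>>N#C[C:8]1=[C:7](C#N)[O:1][S:3][CH2:5]1`. C5 is a methylene end with two hydrogens and a bond to S3. S3 bears the formal positive charge and O1 the formal negative charge. C7 and C8 each carry one cyano group. The bonds C5-C8 and O1-C7 form, and C5-S3 drops to a single bond. The product `N#CC1=C(C#N)OSC1` contains a five-membered ring of one sulfur, one oxygen and three carbons, with a carbon-carbon double bond in it.

The step drawn here, read from left to right, is a 1,3-dipolar cycloaddition of a sulfine (a thiocarbonyl oxide) to an alkyne.

One would expect the two cyano groups to make both alkyne carbons strongly electrophilic and to lower the empty orbital of the alkyne. The forecaster reasoned that the filled orbital of the dipole would feed that empty orbital. The forecaster reasoned that this match and the unsubstituted sulfine would make the addition easy. For the overall change, the forecaster reasoned that trading two pi bonds of the alkyne and the carbon-sulfur pi bond for two new single bonds and a conjugated carbon-carbon pi bond would be strongly downhill. It expected the weak sulfur-oxygen single bond and the closing of the ring to temper that gain.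

For the numbers that follow, barriers are counted from the separated molecules; unless something else is named they are given in electronic energy, in the gas phase, at ωB97M-V/def2-TZVP//B3LYP-D3(BJ)/def2-SVP. The calculation arrives at a barrier in electronic energy above the separated molecules at ωB97M-V/def2-TZVP//B3LYP-D3(BJ)/def2-SVP in the gas phase that comes to 18.9 kcal/mol. On the height of this climb, the blind forecast of 9.0 kcal/mol for the barrier in electronic energy above the separated molecules at ωB97M-V/def2-TZVP//B3LYP-D3(BJ)/def2-SVP in the gas phase was 9.9 kcal/mol too low.

The same saddle point can be quoted in other kinds of energy. With zero-point energy included, the step shows a barrier in electronic energy with zero-point energy above the separated molecules at ωB97M-V/def2-TZVP//B3LYP-D3(BJ)/def2-SVP in the gas phase that comes to 19.8 kcal/mol. The enthalpy gives a barrier in enthalpy above the separated molecules at ωB97M-V/def2-TZVP//B3LYP-D3(BJ)/def2-SVP in the gas phase that comes to 19.1 kcal/mol. The free energy of activation is the difference in Gibbs free energy between the transition state and the chosen starting point, the quantity that enters the rate constant of transition state theory. The harmonic treatment gives a barrier in free energy (harmonic, 1 atm) above the separated molecules at ωB97M-V/def2-TZVP//B3LYP-D3(BJ)/def2-SVP in the gas phase that comes to 30.1 kcal/mol. Treating the low modes after Grimme yields a barrier in free energy (low modes after Grimme, 1 atm) above the separated molecules at ωB97M-V/def2-TZVP//B3LYP-D3(BJ)/def2-SVP in the gas phase that comes to 30.2 kcal/mol. The standard state is the next choice, and the harmonic treatment then has a barrier in free energy (harmonic, 1 M) above the separated molecules at ωB97M-V/def2-TZVP//B3LYP-D3(BJ)/def2-SVP in the gas phase that comes to 28.2 kcal/mol. With the low modes after Grimme, the corresponding figure is a barrier in free energy (low modes after Grimme, 1 M) above the separated molecules at ωB97M-V/def2-TZVP//B3LYP-D3(BJ)/def2-SVP in the gas phase that comes to 28.3 kcal/mol.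

The count may also start elsewhere. The step then has a barrier in electronic energy above the complex of the two partners at ωB97M-V/def2-TZVP//B3LYP-D3(BJ)/def2-SVP in the gas phase that comes to 22.6 kcal/mol. In free energy, the same starting point yields a barrier in free energy (harmonic, 1 M) above the complex of the two partners at ωB97M-V/def2-TZVP//B3LYP-D3(BJ)/def2-SVP in the gas phase that comes to 25.8 kcal/mol.

The path ends with a -50.0 kcal/mol reaction energy in electronic energy between the minima at the two ends of the path at ωB97M-V/def2-TZVP//B3LYP-D3(BJ)/def2-SVP in the gas phase. The geometry method shows a -55.7 kcal/mol reaction energy in electronic energy between the minima at the two ends of the path at B3LYP-D3(BJ)/def2-SVP in the gas phase. The step also has a -53.7 kcal/mol reaction energy in electronic energy between the separate, relaxed molecules of the two sides at ωB97M-V/def2-TZVP//B3LYP-D3(BJ)/def2-SVP in the gas phase. The blind forecast of -48.0 kcal/mol for the reaction energy in electronic energy between the separate, relaxed molecules of the two sides at ωB97M-V/def2-TZVP//B3LYP-D3(BJ)/def2-SVP in the gas phase was 5.7 kcal/mol too high.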